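What does the step `C1CC1[C:9]#[CH:6].C[BH:8]C>>C[B:8](C)/[CH:6]=[CH:9]/C1CC1` make and break, and what margin does it leave for a further step of its class?

As drawn, from left to right, this step is a hydroboration of an alkyne by a free monomeric borane, boron and hydrogen adding to one side over four centres.

Two bonds have to be made, C6-B8 and C9-H8, and one has to be broken, B8-H8; H8 passes from B8 to C9. The alkyne is ethynylcyclopropane, a three-membered carbon ring carrying an ethynyl group. In that group C9 is the inner carbon, bonded to the ring, and C6 is the terminal carbon, bearing one hydrogen. The borane is dimethylborane, in which B8 carries two methyl groups beside H8. The product is an alkenylborane. On the product side C6 bears B8 and one hydrogen, while C9 bears the former H8 and the cyclopropyl group. C6-C9, triple on the left, is double on the right, with B8 and the cyclopropyl group trans across it.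

The comparison is of electronic energies in the gas phase; both levels are run on one set of geometries, from B3LYP-D3(BJ)/def2-SVP; each reaction energy is taken between the separate, relaxed molecules of the two sides. This step's reaction energy reads -51.4 kcal/mol at B3LYP/def2-SVP and -55.9 kcal/mol at B3LYP-D3(BJ)/def2-SVP: the reaction energy shifts by -4.5 kcal/mol. For this class (104 counted steps), the median shift is -5.3 kcal/mol and eight of ten fall between -8.0 kcal/mol and -4.2 kcal/mol; this step is among those counted and lies inside that span. For a further step in this class, take 5.3 kcal/mol off its reaction energy at B3LYP/def2-SVP to estimate the one at B3LYP-D3(BJ)/def2-SVP, usually to within 2.7 kcal/mol, as far as that span reaches from the median; that margin is on the change of level alone. Worked on this step, -51.4 kcal/mol less 5.3 kcal/mol makes -56.7 kcal/mol; the value computed at B3LYP-D3(BJ)/def2-SVP is -55.9 kcal/mol; the difference, 0.8 kcal/mol, is inside the margin.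

How often such an estimate holds was counted on some computed cases of the class; for further cases it may hold less often.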